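`CC(=O)O[C:2]1=[C:7](C)[CH2:9][O:1][C:3](=O)[CH2:8]1>>CC(=O)O[C:2]([C:7](C)=[CH2:9])=[CH2:8].O=[C:3]=[O:1]`

`C[C:7]1=[C:2](c2cccc(Cl)c2)[CH2:8][C:3](=O)[O:1][CH2:9]1>>C[C:7]([C:2](c1cccc(Cl)c1)=[CH2:8])=[CH2:9].O=[C:3]=[O:1]`

The pair shown is made of two reactions of a single class: each time, from left to right as drawn, a retro-hetero-Diels-Alder loss of carbon dioxide from a 3,6-dihydro-2-pyranone to a diene.

The acetoxy member carries an acetoxy group on C2 where the 3-chlorophenyl member carries a 3-chlorophenyl group; this group is the single change between the two drawings. The acetoxy group is joined to C2 through its single-bonded oxygen, the 3-chlorophenyl group through a ring carbon, with the chlorine meta to that carbon. The left-hand side of each reaction is one molecule, a six-membered ring of five carbons and one oxygen, which contains a carbon-carbon double bond and a cyclic ester group. The right-hand side of each reaction is two molecules: carbon dioxide and an open-chain diene that bears the changed group. Around the ring, the atoms run C2, C7, C9, O1, C3, C8. In both reactions, C8-C3 breaks and C9-O1 breaks. C3 and O1 end up in carbon dioxide, while the diene chain runs C8, C2, C7, C9. C8-C2 rises to a double bond, C7-C9 rises to a double bond, and O1-C3 rises to a double bond. C2-C7 drops to a single bond. On both sides, the changed group sits on C2, an atom whose bonds change, and next to C8, an atom of a broken bond. On the right-hand side, C2 is an inner carbon of the diene.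

Reaction energies are ranked with their signs, the more negative being the lower, and not ranked at 1.0 kcal/mol or less apart; a reaction energy is, for both members, the difference between the separate, relaxed molecules of the two sides, left-hand side subtracted from right-hand side; the level B3LYP-D3(BJ)/def2-SVP and electronic energy are common to the four reaction energies; the four numbers rest on the structures optimised in the gas phase. The reaction energies in the gas phase are 4.3 kcal/mol (the acetoxy member) and 4.3 kcal/mol (the 3-chlorophenyl member), one and the same value to the tenth: no lower member is named. In a conductor-like polarizable continuum model of acetonitrile the acetoxy member shows a reaction energy of 6.7 kcal/mol, the 3-chlorophenyl member one of 8.5 kcal/mol; the two differ by 1.8 kcal/mol, with the acetoxy member the lower. On paper, the 3-chlorophenyl member's reaction forwards and the acetoxy member's backwards add up to an exchange, whose energy is the 3-chlorophenyl member's reaction energy less the acetoxy member's. The acetoxy member's reaction energy shifts by +2.4 kcal/mol between the gas phase and the conductor-like model of acetonitrile; the 3-chlorophenyl member's shifts by +4.2 kcal/mol; that takes the difference from 0.0 kcal/mol to +1.8 kcal/mol: a change of 1.8 kcal/mol. In this class, where 300 pairs of 247 reactions are counted, 0.5 kcal/mol is the median size of a difference's change, 3.2 kcal/mol that of a reaction energy's shift; in eight pairs out of ten the change is 1.0 kcal/mol or less; 215 pairs can be ranked in the gas phase, and in the conductor-like model of acetonitrile the ranking is unchanged in 198, reversed in 1 and lost, as too close, in 16; this pair is one of the pairs counted for the class. For a pair of the class that was not counted, the difference in the conductor-like model of acetonitrile can be put equal to the one in the gas phase, a rule that is off by 1.0 kcal/mol or less eight times out of ten; of the 215 ranked pairs the ranking survives in 198; single reaction energies are shifted at least twice as much, 3.2 kcal/mol against 0.5 kcal/mol in the median; the accuracy of the continuum model is not what these counts test. For this pair the rule is off by 1.8 kcal/mol, a miss outside the 1.0 kcal/mol that covers eight pairs in ten; no ranking can be given in the gas phase; in the conductor-like model of acetonitrile the acetoxy member is the lower.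

How often such an estimate holds was counted on some computed cases of the class; for further cases it may hold less often.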